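On my desk are two drawings: `C=[C:5]=[CH:9]C.C[C:4](N)=[O:1]>>C=[C:5]1[C@:4](C)(N)[O:1][C@@H:9]1C`, the first reaction, and `C[C:7](=O)[O:8]/[CH:10]=[CH:11]/N>>C[C:7](=O)[CH:11](N)[CH:10]=[O:8]`, the second reaction. Do the allene meeting acetamide and the amino enol ester shifting its acetyl group start level in electronic energy, and do they stay level once the count reaches free energy?

Take the left side of the first drawing. Buta-1,2-diene is an allene: a chain of four carbons in which two double bonds meet at one carbon, C5. One of those double bonds runs to a bare methylene end. The other runs to C9, which bears a hydrogen and a methyl group. The partner is acetamide, a small amide. Its carbonyl carbon C4 bears a methyl group and an amino group, and its carbonyl oxygen is O1. Neither molecule holds a ring.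

Now the right side. Two bonds form, and both run between the two molecules. C4-C5 forms, joining the carbonyl carbon to the central allene carbon. O1-C9 forms, joining the carbonyl oxygen to the methyl-bearing end of the allene. No atom leaves. What gives way is a pair of double bonds: C9-C5 drops to a single bond, and C4-O1 drops to a single bond. At the transition state C4, C5, C9 and O1 form a ring of four atoms.

Walk round the product from C4 to O1, on to C9, on to C5 and back. That is an oxetane, a drawn ring of one oxygen and three carbons. The methylene end stays on C5 through its double bond and now stands outside the ring. C4 carries a methyl group, an amino group, O1 and C5. C9 carries a hydrogen, a methyl group, O1 and C5. Both of these carbons are drawn with a set configuration. The amide carbonyl is gone, and so is one of the two allene double bonds. In their place stand the ring and a carbon holding nitrogen and oxygen at once.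

The second drawing has one molecule on its left side. It is an enol acetate. The acetyl group, made up of the carbonyl carbon C7, its carbonyl oxygen and a methyl group, is bonded to O8, and O8 is bonded to C10. C10 has a double bond to C11, and C11 bears an amino group. Read along the chain, that gives acetyl, oxygen, two alkene carbons, nitrogen.

On the right side the acetyl group has moved from oxygen to carbon. One bond forms and one breaks. C7-O8 breaks. C7-C11 forms. The link between the two alkene carbons and the oxygen changes with them: C10-O8 rises to a double bond, and C10-C11 drops to a single bond. At the transition state C7, O8, C10 and C11 form a ring of four atoms. The product has a ketone at C7 and an aldehyde at C10, with O8 as the aldehyde oxygen. C11 stands between the two carbonyl groups and keeps its amino group. The ester and the alkene are gone, and the product is an open chain.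

In both drawings, a carbonyl carbon bearing a methyl group ends up bonded to a new carbon. Both hold an amino group, and each right side shows one molecule. They part in plenty of ways. The first reaction ends in a ring and the second reaction ends in a chain. The first reaction uses up its amide carbonyl, while the acetyl carbonyl of the second reaction stays in the product. In the first reaction the amino group stands on the carbonyl carbon that reacts, and in the second reaction it stands on an alkene carbon. Side by side on the page, the first reaction starts from two molecules, the second reaction from one; in neither is a hydrogen among the atoms whose bonds form or break.

The drawings end there, and the calculation takes over. The first reaction's barriers are counted from the separated molecules, the second's from the minimum at the reactant end of the path; all stand at ωB97M-V/def2-TZVP on geometries from B3LYP-D3(BJ)/def2-SVP in the gas phase. Zero-point and thermal terms come from a frequency calculation at B3LYP-D3(BJ)/def2-SVP, at 298.15 K. The first reaction's barrier in kcal/mol: electronic energy 59.0; with zero-point energy 59.9; enthalpy 59.0; free energy (harmonic, 1 atm) 72.8; free energy (low modes after Grimme, 1 M) 71.0. For the second reaction, in kcal/mol: 58.3 in electronic energy, 56.7 with zero-point energy, 56.3 as an enthalpy, 57.9 as a free energy (harmonic, 1 atm), 57.4 as a free energy (low modes after Grimme, 1 M).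

The allene and the amide arrive as two separate molecules, the amino enol ester as a single one. At 298.15 K a move of the standard state from 1 atm to 1 M takes 1.9 kcal/mol (RT ln 24.46) off a free-energy barrier where two molecules become one saddle point, as in the first reaction; where one species goes in, as in the second reaction, it changes nothing. Apart from the standard state, the last step moves the first reaction's barrier by +0.1 and the second's by -0.5 kcal/mol: the low modes' treatment after Grimme.

Put the ring closure beside the acetyl shift, and zero-point energy shifts the second reaction's barrier by -1.6 and the first reaction's by +0.9 kcal/mol; 2.5 kcal/mol lies between the two steps, and the lower one is the second reaction's. Back at the allene pair and the enol ester, in electronic energy the two barriers lie within 1.0 kcal/mol of each other; in free energy (low modes after Grimme, 1 M) the first reaction's is the higher by 13.6 kcal/mol.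

The ring closure makes two new bonds between two molecules, and the acetyl shift moves one group inside one molecule. Zero-point energy changes the first reaction's barrier less the second's by +2.5, the step to enthalpy by -0.5, the step to free energy by +12.2 and the last step by -1.3 kcal/mol: +12.9 kcal/mol in all, from +0.7 kcal/mol in electronic energy to +13.6 kcal/mol in free energy (low modes after Grimme, 1 M); a plus raises the first reaction's barrier against the second's. The largest of the four parts is that of the step to free energy; what the step to free energy gives, the last step takes back in part.

For the oxetane closure and the open-chain shift, from enthalpy to free energy (harmonic, 1 atm) the first reaction's barrier shifts by +13.8 and the second reaction's by +1.6 kcal/mol; 12.2 kcal/mol lies between the two steps, and the higher one is the first reaction's.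

The allene and the amide are one structure at the saddle point. The first reaction: translation +10.7, rotation +5.8, vibrations -2.7 kcal/mol: together the step of +13.8 kcal/mol from enthalpy to free energy (harmonic, 1 atm). The enol ester is one molecule at the start and still one structure at its saddle point. The second reaction: translation 0.0, rotation +0.1, vibrations +1.5 kcal/mol: together the step of +1.6 kcal/mol from enthalpy to free energy (harmonic, 1 atm). With the two molecules of the first reaction and the single one of the second reaction in view, of the two steps from enthalpy to free energy, the motion of whole molecules (translation and rotation) gives +16.5 in the first reaction and +0.1 kcal/mol in the second reaction: in the first reaction the vibrations give back a part of what the lost motion costs. For our pair, the two-molecule ring closure and the one-molecule acetyl shift, the step from enthalpy to free energy is the higher for the reaction from two molecules, as in 100 of 100 pairs of this kind. Two molecules that move and turn freely become one structure at the saddle point; motions of whole molecules become vibrations, entropy is lost, and at 298.15 K that loss raises the free-energy barrier.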